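Of the two carbon-carbon bonds that must form in this step, which one comes first, and how high is the pass to the product? The reaction as drawn is `O=[C:7]=[C:5](F)F.CC[C:9]#[C:1]C(C)(C)C>>CC[C:9]1=[C:1](C(C)(C)C)[C:5](F)(F)[C:7]1=O`. The step drawn here, read from left to right, is a [2+2] cycloaddition of a ketene with an alkyne to a cyclobutenone. Partner A is `O=[C:7]=[C:5](F)F`, which bears C5 and C7, and partner B is `CC[C:9]#[C:1]C(C)(C)C`, which bears C1 and C9. In partner A, C7 carries the oxygen and C5 carries two fluorine atoms. In partner B, C9 bears an ethyl group and C1 bears a tert-butyl group. Two bonds form, C5-C1 and C7-C9, and the product holds a four-membered ring. C5-C7 drops to a single bond. C9-C1, a triple bond in partner B, is a double bond in the product. Do the two new bonds grow at one pace, or does one of them run ahead?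

The optimised geometry of the saddle point has C5-C1 at 2.77 Å and C7-C9 at 1.96 Å at the transition state. For comparison, the path closes with a C5-C1 distance of 1.52 Å at the product end of the path and a C7-C9 distance of 1.49 Å. The charges are IAO charges and the bond orders are of Wiberg's kind, in the IAO basis, at B3LYP-D3(BJ)/def2-SVP. The new bonds appear as C5-C1 with a bond order of 0.07 at the transition state and C7-C9 with a bond order of 0.34. The drawn multiple bonds appear as C5-C7 with a bond order of 1.50 and C9-C1 with a bond order of 2.39. In terms of progress, C5-C1 stands at 7% of its change in bond order, and C7-C9 stands at 32% of its change in bond order. Along the path C7-C9 changes before C5-C1. Along the path the bonds change in one stage, with a synchronicity of 0.35 at the transition state. This is an early transition state, and the two forming bonds have made 19% of their change in bond order on average at the transition state.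

Which partner gives electrons on the way to this point? Partner B has given up 0.28 e of charge at the transition state. At the reacting carbons, C7 carries 0.33 e on C7 at the reactant end of the path and 0.26 e on C7 at the transition state, while C1 carries -0.07 e on C1 at the reactant end of the path and 0.04 e on C1 at the transition state. Among the frontier orbitals, the gap from the HOMO of partner A to the LUMO of partner B at B3LYP-D3(BJ)/def2-SVP, 7.8 eV, is larger than the gap from the HOMO of partner B to the LUMO of partner A at B3LYP-D3(BJ)/def2-SVP, 4.0 eV.

How high, then, is the pass? What follows is free energy (low modes after Grimme, 1 atm) at ωB97M-V/def2-TZVP on geometries from B3LYP-D3(BJ)/def2-SVP in the gas phase, with each barrier counted from the complex of the two partners, wherever nothing else is named. For the climb, the calculation gives a barrier of 6.5 kcal/mol above the complex of the two partners, in free energy (low modes after Grimme, 1 atm) at ωB97M-V/def2-TZVP//B3LYP-D3(BJ)/def2-SVP in the gas phase. And where does the step end? The computed profile closes with a -65.7 kcal/mol reaction energy between the minima at the two ends of the path, in free energy (low modes after Grimme, 1 atm) at ωB97M-V/def2-TZVP//B3LYP-D3(BJ)/def2-SVP in the gas phase.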